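How high is the barrier in this molecule when its central ring and its benzene ring turn against each other? Let us put it on the board and read it slowly: `CC(=O)N(C(C)=O)c1n[c:10](-[c:1]2nn[c:3]([SH:4])[n:5]2-[c:6]2[cH:2]ccc[c:8]2[O:11]C)[cH:7]s1`. The energies and coordinates were produced by a neural network potential, OrbMol v2. We begin in the middle of the drawing, with a triazole ring. Its N5 is bonded to C6 of a benzene ring, and N5-C6 is the axis we watch. Its C1 carries a thiazole ring, and the ring carbon of that thiazole lying between nitrogen and sulfur carries a diacetylamino group. Now we hold the axis in view: N5 sits between C1 and C3, and C6 sits between C2 and C8. The step is a biaryl-type turn through the plane. Of the four atoms beside the axis, C1 bears an aryl ring, C3 bears a sulfur substituent, C2 bears a hydrogen and C8 bears a methoxy group.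

The drawing leaves several things open. Which atoms have to get past which? How does the twist run along the path? Does the axis bond respond, and does the angle at N5 give way? How tight do the contacts become on each edge? Does anything beyond the axis turn along with it? And what does the whole passage cost?

We take the traffic first. Going through the plane brings C3 past C2 and C1 past C8. Now we follow the shape along the path. The twist about N5-C6 runs from about 65° in the form it leaves to 6° at the saddle and to about 60° in the form it reaches. The torsion C3-N5-C6-C8 measures -179° in the transition state. N5-C6 runs from 1.43 Å through 1.45 Å in the transition state to 1.42 Å. At the transition state the angle C3-N5-C6 comes to 125°; it is 127° in the form it leaves and 128° in the form it reaches. Now we take each edge in turn. On the edge where C3 faces C2, the closest contact at the saddle point is S4···H2 at 2.19 Å. At the saddle point, where C1 meets C8, C10···O11 is down to 2.51 Å. We lift our eyes to the far end of the molecule. The group joined through C1-C10 turns as well.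

Before we write any energies, we note what stands behind them. The potential approximates ωB97M-V/def2-TZVPD. Now we turn to the energy column on the board. The zero is the starting minimum, with gas-phase electronic energy. The path crosses a saddle point 23.0 kcal/mol above the start. One initial conformer stands behind the barrier. The end lies 3.4 kcal/mol above the start. We also write down 19.6 kcal/mol for the reverse step. A second flat form, C3 beside C8, was left out.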